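`C[C:3]([CH3:5])=[CH:1]/[CH:2]=[N:7]/c1cccc(Br)c1>>C[C:3](=[CH2:5])/[CH:1]=[CH:2]\[NH:7]c1cccc(Br)c1`

`C[C:3]([CH3:5])=[CH:1]/[CH:2]=[N:7]/c1cccc(C(F)F)c1>>C[C:3](=[CH2:5])/[CH:1]=[CH:2]\[NH:7]c1cccc(C(F)F)c1`

The pair shown is made of two reactions of a single class: each time, from left to right as drawn, a [1,5] sigmatropic shift of hydrogen from a methyl group, cis to the imine carbon and facing the lone pair of nitrogen, to the nitrogen of a 1-azadiene, giving a dienamine.

The bromo member and the difluoromethyl member share one skeleton and one set of named atoms, and the change from left to right is the same in each. On the left-hand side stands an aryl imine: N7 carries the benzene ring and is double-bonded to C2, C2 is joined to C1, C1 is double-bonded to C3, and C3 carries two methyl groups. One of those methyl groups is built on C5, with H5 among its hydrogens. On the right-hand side stands the dienamine, with the aryl ring still on nitrogen. The right-hand side has a bond that the left-hand side lacks, H5-N7, and N7 now carries a hydrogen. The bond H5-C5 is gone, and C5 is a methylene end. C5-C3 rises to a double bond, and C1-C2 rises to a double bond. C3-C1 drops to a single bond, and C2-N7 drops to a single bond.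

One group differs between the two reactions: a bromine atom in the bromo member, a difluoromethyl group in the difluoromethyl member. On both sides it stands on the benzene ring, meta to the ring carbon bonded to N7. The ring carbon that bears it lies three bonds from N7. The group therefore sits on no atom whose bonds change and next to none; it is further off.

Right-hand side less left-hand side, taken between the reactant and the product, each at its lowest located minimum: that is either member's reaction energy; the level B3LYP-D3(BJ)/def2-SVP and electronic energy are common to the four reaction energies; a difference of 1.0 kcal/mol or less is too close to call; above that, the lower reaction energy is the more negative or less positive one; structures are not part of the comparison: reactants and products are the gas-phase ones in both media.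

The bromo member's reaction energy in the gas phase amounts to 2.8 kcal/mol, the difluoromethyl member's to 1.8 kcal/mol, 1.0 kcal/mol from each other: no lower member is named.

Taken in a conductor-like polarizable continuum model of toluene, the reaction energy is 3.0 kcal/mol in the bromo member's case and 0.8 kcal/mol in the difluoromethyl member's; the difference comes to 2.2 kcal/mol, and the lower value belongs to the difluoromethyl member.

The difference, the difluoromethyl member's reaction energy less the bromo member's, is itself a reaction energy: that of a formal exchange, the difluoromethyl member's reaction run forwards and the bromo member's run backwards.

The step from the gas phase to the conductor-like model of toluene changes the reaction energy of the bromo member by +0.2 kcal/mol and that of the difluoromethyl member by -1.0 kcal/mol: the difference goes from -1.0 kcal/mol to -2.2 kcal/mol, a change of 1.2 kcal/mol.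

Within the class (146 counted pairs from 120 reactions), a pair's difference changes by a median of 0.5 kcal/mol, against 0.4 kcal/mol for a reaction energy alone, both as sizes; in eight pairs out of ten the change is 0.9 kcal/mol or less; of 95 pairs with a lower member in the gas phase, that member is still the lower in the conductor-like model of toluene in 87, the other one in none, and the call is too close in 8; this pair was itself counted for the class.

In the case of one more pair from this class, carry the difference in the gas phase over unchanged; eight times out of ten the difference in the conductor-like model of toluene lies within 0.9 kcal/mol of that; of the 95 ranked pairs the ranking survives in 87; here the difference is no steadier than a single reaction energy, whose median shift is 0.4 kcal/mol against 0.5 kcal/mol; whether the continuum model is right in itself, these counts do not say.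

This pair's own difference changes by 1.2 kcal/mol between the two settings, outside the rule's 0.9 kcal/mol; no ranking can be given in the gas phase; in the conductor-like model of toluene the difluoromethyl member is the lower.

How often such an estimate holds was counted on some computed cases of the class; for further cases it may hold less often.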